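How high is the barrier for this step, and what does its transition state look like?

Let us begin with what the forecaster could see. It had the structures, the bonds that change, the level and the medium, and it had no number of the calculation. The step as drawn runs `[CH2:2]=[CH:7][CH:6]=[CH2:8].CC(=O)[C:1]#[C:5]c1ccccc1>>CC(=O)[C:1]1=[C:5](c2ccccc2)[CH2:8][CH:6]=[CH:7][CH2:2]1`. The step drawn here, read from left to right, is a Diels-Alder reaction with an alkyne as the dienophile. Turning an acyl group about its bond to the alkyne carbon can give more than one saddle point, and only one of them is given here, so its barrier is not shown to be the lowest; in a check of twelve reactions of ester and ketone alkynes (b3lyp-d3bj with def2-svp, three starts each, one group turned) two or three were found, the next about as high as the lowest on ten. Partner A is `[CH2:2]=[CH:7][CH:6]=[CH2:8]`, which bears C2, C6, C7 and C8, and partner B is `CC(=O)[C:1]#[C:5]c1ccccc1`, which bears C1 and C5.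

Read the drawing atom by atom. C1 carries the acetyl group and C5 carries the phenyl group, while C2 and C8 are the two ends of the four-carbon chain. The new bonds C2-C1 and C8-C5 close a ring of six carbons. In that ring C1-C5 is a double bond, C7-C6 has become a double bond, and C2-C7 and C6-C8 are single bonds.

From these structures the forecaster reasoned toward a barrier. It reasoned that the acetyl group on C1 would withdraw electron density and give the alkyne a low-lying acceptor orbital. That should make the barrier lower than for an alkyne with no such group. It also expected a cost, because the linear alkyne would have to bend out of line. The phenyl group should add a further cost as C8 came near. From this the forecaster guessed one figure for the barrier.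

For the geometry, the forecaster mistook C1 for the more electrophilic end, which in this alkyne is C5, the carbon β to the carbonyl group, and from that premise it judged that C2-C1 should be the shorter forming bond. The forecaster expected the phenyl group on C5 to delay bonding at that end and to push C8 away. It guessed a length for each of the two. Finally the forecaster expected a strongly exothermic step, and it concluded that the transition state should be early.

Now to the calculation. What follows is electronic energy at ωB97M-V/def2-TZVP on geometries from B3LYP-D3(BJ)/def2-SVP in the gas phase, with each barrier counted from the separated molecules, wherever nothing else is named. A good place to start is what each partner pays to reach the saddle point, and what the pair gets back from each other. The 15.7 kcal/mol of electronic energy to distort partner A, the 12.7 kcal/mol of electronic energy to distort partner B and the electronic interaction energy of -13.4 kcal/mol between them add up to the barrier of 15.0 kcal/mol in electronic energy above the separated molecules at B3LYP-D3(BJ)/def2-SVP in the gas phase. The electronic distortion energy of partner B at B3LYP-D3(BJ)/def2-SVP in the gas phase, 12.7 kcal/mol, is smaller than that of partner A, 15.7 kcal/mol. The same saddle point can then be priced at other levels. The barrier in electronic energy above the separated molecules in the gas phase, always with the saddle point and the minima on both sides as optimised at B3LYP-D3(BJ)/def2-SVP, comes to 15.0 kcal/mol at B3LYP-D3(BJ)/def2-SVP, 17.7 kcal/mol at M06-2X/6-31G(d), 13.1 kcal/mol at PBE0-D3(BJ)/def2-SVP, 15.0 kcal/mol at PBE0-D3(BJ)/def2-TZVP and 20.0 kcal/mol at ωB97M-V/def2-TZVP. The blind forecast of 22.0 kcal/mol for the barrier in electronic energy above the separated molecules at ωB97M-V/def2-TZVP//B3LYP-D3(BJ)/def2-SVP in the gas phase lies 2.0 kcal/mol over the calculated value and counts as a hit. Between the two ends of the step the calculation places a reaction energy of -61.3 kcal/mol between the separate, relaxed molecules of the two sides, in electronic energy at ωB97M-V/def2-TZVP//B3LYP-D3(BJ)/def2-SVP in the gas phase.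

Next, how long are the forming bonds? The optimised structure has a C2-C1 distance of 2.24 Å at the transition state. The forecast of 2.15 Å for C2-C1 is 0.09 Å shorter than the calculated value and counts as a hit. The other new bond comes in with a C8-C5 distance of 2.32 Å. The forecast of 2.45 Å for C8-C5 is 0.13 Å longer than the calculated value and counts as a hit. For scale, the product carries a C2-C1 distance of 1.51 Å at the product end of the path and a C8-C5 distance of 1.51 Å.

What remains is the look of the saddle point. The bond orders are of Wiberg's kind, in the IAO basis and the charges are IAO charges, at B3LYP-D3(BJ)/def2-SVP. The alkyne unit of partner B shows a bond order of 2.37 for C1-C5 at the transition state. Partner A shows a bond order of 1.56 for C2-C7, a bond order of 1.58 for C6-C8 and a bond order of 1.32 for C7-C6. The frontier orbitals of the two partners come next: the gap from the HOMO of partner B to the LUMO of partner A at B3LYP-D3(BJ)/def2-SVP, 5.9 eV, is larger than the gap from the HOMO of partner A to the LUMO of partner B at B3LYP-D3(BJ)/def2-SVP, 4.4 eV. Charge passes between the partners as well: partner A has given up 0.11 e of charge at the transition state, and partner B has taken up 0.11 e of charge at the transition state.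

Then come the two new bonds. The bond order of C2-C1 at the transition state, 0.30, and that of C8-C5, 0.27, are about the same. C2-C1 has made 30% of its change in bond order at the transition state, and C8-C5 has made 27% of its change in bond order. The pair shows a synchronicity of 0.95 at the transition state. C2-C1 and C8-C5 are about equally far along at the transition state. Along the path the bonds change in one stage. On average the two forming bonds stand at 28% of their change in bond order at the transition state. The blind forecast that the transition state would be early holds: the transition state is early.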